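`O[C:4](O)=[O:2].C[CH2:9][CH2:3][NH2:7]`

Note to self, reading the drawing for what sits at the reacting atoms: carbonic acid has two hydroxyl groups on C4 beside its double bond to O2, and propylamine has its amino group on C3, with the methyl end of the chain on the neighbouring C9: `O[C:4](O)=[O:2].C[CH2:9][CH2:3][NH2:7]>>[NH:7]=[CH2:3].C[CH2:9][C:4](O)(O)[OH:2]`. The steps classed with this one are steps that start from two molecules, taken from a public data set and computed anew; they share one pattern of bonds with it: a carbon-carbon bond forms, a hydrogen-oxygen bond forms, a carbon-carbon bond breaks, a hydrogen-nitrogen bond breaks, a carbon-nitrogen single bond becomes a double bond and a carbon-oxygen double bond becomes a single bond. The class takes in which changing bonds share an atom and leaves out all else in a structure; in size the members go up to 10 non-hydrogen atoms.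

Take the partners one at a time. Carbonic acid has no carbon substituent on C4: three oxygens are all that carbon bears. Propylamine is a chain of three carbons with N7 at one end; C3 and C9 are both methylene carbons, and N7 bears two hydrogens, H7 being the reacting one. Both molecules are drawn neutral, with no formal charge on any atom.

Now the changes, by label. The chain is cut at C3-C9, which breaks, and C9-C4 forms as a new carbon-carbon bond. N7-H7 breaks and H7-O2 forms. C3-N7 rises to a double bond, and C4-O2 drops to a single bond. At the saddle point the reacting atoms form a ring of six atoms.

What is new in the products: C3 and N7 make up methanimine, C3 with two hydrogens and N7 with one, joined by their double bond. C4 now bears an ethyl group through C9 and three hydroxyl groups, one of them the new O2 group carrying H7.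

The two barriers told here count from the separated molecules; in this class two molecules meet at the saddle point; all at B3LYP-D3(BJ)/def2-SVP, geometries and harmonic frequencies too, as ideal gases at 298.15 K and 1 atm each. From electronic to Gibbs free energy a barrier adds three changes: zero-point energy, thermal enthalpy, and entropy times minus the temperature. The electronic barrier of this step, 73.5 kcal/mol, becomes 83.0 kcal/mol in free energy: the correction amounts to +9.5 kcal/mol. Taken alone the entropy term amounts to +12.2 kcal/mol; joining two freely moving molecules into one unit at the saddle point trades translation and rotation for vibration. +11.3 kcal/mol is the median correction over 92 of the class's steps, and +9.6 kcal/mol to +12.6 kcal/mol holds four in five of them; the step told here lies under that range. A margin of 1.7 kcal/mol around the electronic barrier plus 11.3 kcal/mol took in at least four in five of these steps: keep it for a further step. 73.5 kcal/mol plus 11.3 kcal/mol makes 84.8 kcal/mol; computed: 83.0 kcal/mol; the gap, 1.8 kcal/mol, lies outside the margin. On the same geometries the more reliable ωB97M-V/def2-TZVP gives this step an electronic barrier of 82.6 kcal/mol.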